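The bonds that have to be made and broken, named by atom label, are read off this reaction: `c1ccc(-[c:10]2[n:5][cH:3][cH:4][n:9][n:2]2)cc1.C/[CH:11]=[CH:1]/C=O>>C[C@H:11]1[C@@H:4]2[CH:3]=[N:5][C@@:10](c3ccccc3)([N:2]=[N:9]2)[C@@H:1]1C=O`. The step drawn here, read from left to right, is a Diels-Alder reaction of an azine with an alkene. On the left stand two molecules. The azine is a six-membered ring running C10, N5, C3, C4, N9, N2 and back to C10, with three carbons and three nitrogens; C10 bears a phenyl group, and C3 and C4 each bear one hydrogen. The alkene is an unsaturated aldehyde with the double bond C1-C11, drawn trans: C1 bears the formyl group and one hydrogen, C11 a methyl group and one hydrogen. Two bonds form. C10-C1 joins the phenyl-bearing carbon to the formyl-bearing carbon, and C4-C11 joins a ring carbon that bears hydrogen to the methyl-bearing carbon. No atom leaves its partner, and no connection between two atoms is gone on the product side; what is lost is bond order. C1-C11 drops to a single bond. In the former azine ring, C10-N2, C10-N5, N9-C4 and C3-C4 each drop to a single bond, while N2-N9 and N5-C3 each rise to a double bond. On the right stands one bicyclic molecule with C10 and C4 as bridgeheads. Three bridges of two atoms link them: N2 and N9, N5 and C3, C1 and C11. C1, C4, C10 and C11 are each drawn with a defined configuration. Reaction energies are differences between the separate, relaxed molecules of the two sides; the comparison is of electronic energies in the gas phase; the geometries come from B3LYP-D3(BJ)/def2-SVP and stay the same at both levels. This step's reaction energy reads -5.8 kcal/mol at B3LYP-D3(BJ)/def2-SVP and -11.9 kcal/mol at ωB97M-V/def2-TZVP: a shift of -6.1 kcal/mol. Over 586 counted steps of this class, the shift has a median of -3.8 kcal/mol, eight of ten from -5.1 kcal/mol to -2.7 kcal/mol; among those counted, this step lies under that span. For a further step in this class, the estimate of the reaction energy at ωB97M-V/def2-TZVP is the value at B3LYP-D3(BJ)/def2-SVP less 3.8 kcal/mol, usually to within 1.3 kcal/mol, as far as that span reaches from the median; the margin tells how well the one level can stand in for the other in this class, not how accurate either is. For this step the rule yields -5.8 kcal/mol less 3.8 kcal/mol, that is -9.6 kcal/mol, where ωB97M-V/def2-TZVP gives -11.9 kcal/mol, 2.3 kcal/mol away, outside the margin.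

How often such an estimate holds was counted on some computed cases of the class; for further cases it may hold less often.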